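The forecaster thought of a retro-ene type group transfer on seeing `[O:2]=[CH2:1].C[CH2:6][C:9](C)(N)[NH2:3]>>[H]/[N:3]=[C:9](\C)N.C[CH2:6][CH2:1][OH:2]`. Let us take our time and read the drawing with that in mind. C9 carries two amino groups, a methyl group and an ethyl group, and C6 is the methylene carbon of that ethyl group. One of the two amino nitrogens is N3, and it holds H3. In the other molecule C1 and O2 share a double bond. Partner A is `C[CH2:6][C:9](C)(N)[NH2:3]`, which bears N3, H3, C6 and C9, and partner B is `[CH2:1]=[O:2]`, which bears C1 and O2. On the board, C6-C9 breaks and C1-C6 forms. H3-N3 breaks as well, and O2-H3 forms. C9-N3 rises to a double bond, and C1-O2 drops to a single bond.

The forecaster reasoned that a carbon-carbon sigma bond would be much harder to break in a pericyclic fashion than a carbon-hydrogen bond because a migrating alkyl group would have poor overlap in the cyclic array. It thought alkyl transfers of this sort should carry barriers far above those of hydrogen-transfer ene reactions. It expected the amino groups on C9 to ease the climb somewhat through electron donation that weakens C6-C9. The forecaster judged the step close to thermoneutral or mildly exothermic, so it expected a central transition state. In that transition state C6-C9 should be stretched, and C1-C6 should be somewhat longer.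

Now we turn to the calculation. The saddle point carries a single imaginary frequency of 416i cm-1, and the path runs in one stage. How high does it stand? What follows is electronic energy at M06-2X/def2-TZVP on geometries from B3LYP-D3(BJ)/def2-SVP in the gas phase wherever nothing else is named, with each barrier counted from the separated molecules. Across the whole step we have a -12.0 kcal/mol reaction energy in electronic energy between the separate, relaxed molecules of the two sides at M06-2X/def2-TZVP//B3LYP-D3(BJ)/def2-SVP in the gas phase. For the climb, one figure on the board is a barrier of 42.3 kcal/mol in electronic energy above the separated molecules at B3LYP-D3(BJ)/def2-SVP in the gas phase. The figure we carry forward is a barrier of 52.7 kcal/mol in electronic energy above the separated molecules at M06-2X/def2-TZVP//B3LYP-D3(BJ)/def2-SVP in the gas phase. The blind forecast of 42.0 kcal/mol for the barrier in electronic energy above the separated molecules at M06-2X/def2-TZVP//B3LYP-D3(BJ)/def2-SVP in the gas phase was 10.7 kcal/mol too low.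

We can split the climb into what each partner pays and what the pair gets back. The 63.5 kcal/mol of electronic energy to distort partner A, the 4.1 kcal/mol of electronic energy to distort partner B and the electronic interaction energy of -25.3 kcal/mol between them add up to the barrier of 42.3 kcal/mol in electronic energy above the separated molecules at B3LYP-D3(BJ)/def2-SVP in the gas phase. On the frontier orbitals, the gap from the HOMO of partner B to the LUMO of partner A at B3LYP-D3(BJ)/def2-SVP, 8.4 eV, is larger than the gap from the HOMO of partner A to the LUMO of partner B at B3LYP-D3(BJ)/def2-SVP, 4.9 eV.

Now let us go to the bonds themselves, beginning with the one that breaks between the carbons. We start from C6-C9 at 1.56 Å at the reactant end of the path and reach C6-C9 at 2.42 Å at the transition state. The forecast of 2.10 Å for C6-C9 was 0.32 Å too short. The forming bond between the carbons closes at C1-C6 at 1.53 Å at the product end of the path, and the saddle point has C1-C6 at 2.39 Å at the transition state. The forecast of 2.15 Å for C1-C6 was 0.24 Å too short. Around H3, the saddle point has H3-N3 at 1.03 Å and O2-H3 at 1.84 Å.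

How far has each bond come? Bond orders are Wiberg bond orders in the IAO basis and charges are IAO charges, at B3LYP-D3(BJ)/def2-SVP. Between the partners, partner A has given up 0.21 e of charge at the transition state, and partner B has taken up 0.21 e of charge at the transition state. Taking the two carbon bonds on the board, C6-C9 stands at 67% of its change in bond order at the transition state, and C1-C6 stands at 32% of its change in bond order. For the two bonds to hydrogen, O2-H3 stands at 7% of its change in bond order, and H3-N3 stands at 10% of its change in bond order. On average the four forming and breaking bonds stand at 29% of their change in bond order.

That leaves the sequence. Along the path C6-C9 changes before C1-C6, and along the path C1-C6 changes before O2-H3. Along the path H3-N3 and O2-H3 change together. That brings us to the place of the saddle point on the path: the blind forecast that the transition state would be central does not hold: the transition state is early.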